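Look at the two structures the way the forecaster did, with nothing else to hand. The forecaster thought at once of a vinyl group that would hop across the backbone. Here is the reactant, `[H]/[N:6]=[C:2](/[C:5](C)=[C:4]=[O:8])[CH:3]=C`, and here is the product, `C=[CH:3][C:4](=[O:8])[C:5](C)=[C:2]=[NH:6]`. What has to happen? The vinyl carbon C3 is bonded to the imine carbon C2 in the reactant and to the carbonyl carbon C4 in the product. C2-C3 breaks, and C3-C4 forms. C5, which carries the methyl group, links C2 and C4 throughout, and these atoms make up the four-membered ring of the transition state.

How did the forecaster get from there to a barrier? The forecaster reasoned that the central ketene carbon would accept the migrating group readily. It reasoned that the lone pair on nitrogen could feed into the new cumulated double bond as the old bond to C3 loosens. The forecaster thought that the pi system of the vinyl group could interact with both ends of the shift, and it expected a cheaper crossing than a saturated alkyl group would have. It expected the cramped four-centre ring to keep the cost from going away, so the guessed barrier should lie toward the bottom of the range that the forecaster assumed for shifts of this kind.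

And the look of the saddle point? The forecaster judged the two ends of the path to be close in energy, and it expected a transition state placed midway. Both partial bonds to C3 should then be stretched by comparable amounts, and the forecaster pictured the breaking bond as the shorter of the two.

Now you turn to the calculation, geometry before energy. For the bond that is being made, the optimised saddle point has a C3-C4 distance of 1.72 Å at the transition state. On that distance, the forecast of 2.05 Å for C3-C4 was 0.33 Å too long. What about the bond that is being given up? It shows a C2-C3 distance of 1.81 Å. The forecast of 1.95 Å for C2-C3 was 0.14 Å too long, which counts as a hit. But the guess that the breaking bond would be the shorter of the two did not hold.

How far have the two bonds come? A word on terms: by bond order is meant the Wiberg bond order in the IAO basis, by charge the IAO charge, at B3LYP-D3(BJ)/def2-SVP. In those terms C3-C4 stands at 63% of its change in bond order at the transition state, and C2-C3 stands at 48% of its change in bond order. Across the pair, on average the two forming and breaking bonds stand at 56% of their change in bond order. As for where that places the saddle point along the path, the blind forecast that the transition state would be central holds: the saddle point is central.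

That leaves the height of the climb. You need the convention before the number: what follows is electronic energy at ωB97M-V/def2-TZVP on geometries from B3LYP-D3(BJ)/def2-SVP in the gas phase wherever nothing else is named, with each barrier counted from the minimum at the reactant end of the path. The four-centre crossing carries a barrier in electronic energy above the minimum at the reactant end of the path at ωB97M-V/def2-TZVP//B3LYP-D3(BJ)/def2-SVP in the gas phase that comes to 51.0 kcal/mol. Against this value, the blind forecast of 29.0 kcal/mol for the barrier in electronic energy above the minimum at the reactant end of the path at ωB97M-V/def2-TZVP//B3LYP-D3(BJ)/def2-SVP in the gas phase was 22.0 kcal/mol too low.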